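At the reactant end of the path stands `C/[N:2]=[C:6](/C)[C:1](=O)[O:8]C`, with every bond still as drawn. The imine nitrogen N2 is doubly bonded to C6, C6 carries a methyl group and the ester carbon C1, and C1 holds a carbonyl oxygen and the methoxy oxygen O8. The product is `C[N:2]([O:8]C)[C:6](C)=[C:1]=O`. In it the methoxy group sits on nitrogen, and C1 has become the central carbon of a ketene unit. Reading one structure against the other gives the bonds that change. N2-O8 forms. O8-C1 breaks. N2-C6 drops to a single bond, and C6-C1 rises to a double bond. The methoxy group therefore migrates from carbon to nitrogen across the C6 bridge, and at the transition state the reacting atoms N2, C6, C1 and O8 form a ring of four atoms.

Three questions are open. Does the methoxy oxygen leave C1 and reach N2 in a single motion, or does one event come ahead of the other? Where on the path does the transition state lie? How high is the barrier?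

Two conventions are needed for what comes next. For the energies, barriers are counted from the minimum at the reactant end of the path; unless something else is named they are given in electronic energy, in the gas phase, at B3LYP-D3(BJ)/def2-SVP. For the bonding, the bond orders are of Wiberg's kind, in the IAO basis and the charges are IAO charges.

The place to begin is the start of the stretch, where the thing to look at is the distance from O8 to each of its two partners. The computed path shows that at 1% of the stretch of the path in which the bonds change the electronic energy at B3LYP-D3(BJ)/def2-SVP in the gas phase is 28.4 kcal/mol above the minimum at the reactant end of the path, with N2-O8 at 2.64 Å (bond order 0.02), O8-C1 at 1.42 Å (1.00).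

Next, attention goes to the region of the energy maximum, where the position of the methoxy oxygen between carbon and nitrogen is the quantity of interest. As for the location of the saddle point, the transition state comes at 68% of the stretch of the path in which the bonds change. Just beyond it the same two distances and bond orders can be read again: at 75% of the stretch of the path in which the bonds change the electronic energy at B3LYP-D3(BJ)/def2-SVP in the gas phase is 89.3 kcal/mol above the minimum at the reactant end of the path, with N2-O8 at 1.98 Å (bond order 0.49), O8-C1 at 2.38 Å (0.17).

The question of sequence can now be taken up. According to the calculation, along the path O8-C1 changes before N2-O8.

What remains is the height of the climb. The path itself yields a barrier of 90.0 kcal/mol in electronic energy above the minimum at the reactant end of the path at B3LYP-D3(BJ)/def2-SVP in the gas phase. A single-point energy on the same geometries gives a barrier of 96.1 kcal/mol in electronic energy above the minimum at the reactant end of the path at ωB97M-V/def2-TZVP//B3LYP-D3(BJ)/def2-SVP in the gas phase.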